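In `C=[CH:7][O:5]/[N:8]=C\N>>C=[CH:7]/[N+:8](=C/N)[O-:5]`, the bond C7-N8 has to be made and the bond C7-O5 broken. The steps classed with this one are steps that start from one molecule, taken from two public data sets and computed anew; they share one pattern of bonds with it: a carbon-nitrogen bond forms and a carbon-oxygen bond breaks. For the class it counts which bonds change and which of them share an atom, nothing else in the molecule; no member has more than 10 non-hydrogen atoms.

The reactant is an open chain of six non-hydrogen atoms, with no ring anywhere in it and no formal charge on any atom. At one end stands a vinyl group, whose inner carbon, C7, bears one hydrogen and has a double bond to a terminal methylene carbon. The third partner of C7 is O5, an oxygen with two neighbours, C7 on one side and N8 on the other. N8 has a single bond to O5 and a double bond to a carbon that bears one hydrogen and an amino group. The two changing bonds share C7, and the atoms at their far ends, O5 and N8, are bonded to each other in the reactant, so the vinyl group changes its point of attachment between two neighbouring atoms of the chain. Reactant and product are isomers. In the product, a nitrone, C7-N8 is the new bond: N8 now bears the vinyl group and a positive formal charge, with three neighbours in all, while O5 is a terminal oxygen with a negative formal charge, bonded to N8 alone.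

In this class one molecule passes through the saddle point; level, geometries and harmonic frequencies: B3LYP-D3(BJ)/def2-SVP; an ideal gas, 298.15 K, 1 atm; barriers count from the minimum at the reactant end of the path. The Gibbs free energy of activation is the electronic barrier plus the changes in zero-point energy and thermal enthalpy, plus the entropy term, which is minus the temperature times the change in entropy. This step's barrier: 60.1 kcal/mol in electronic energy, 59.2 kcal/mol in free energy; the correction is -0.9 kcal/mol. Over 111 counted steps of the class: a median correction of -1.6 kcal/mol, -2.4 kcal/mol to -0.5 kcal/mol for four in five; this step's correction lies inside that range. A margin of 1.1 kcal/mol around the electronic barrier less 1.6 kcal/mol took in at least four in five of these steps: keep it for a further step. 60.1 kcal/mol less 1.6 kcal/mol leaves 58.5 kcal/mol; computed: 59.2 kcal/mol; the gap, 0.7 kcal/mol, lies inside the margin.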